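`Fc1ccccc1[C:2]#[N+:9][S-:6].[CH2:7]=[CH2:8]>>Fc1ccccc1[C:2]1=[N:9][S:6][CH2:8][CH2:7]1`

`COC(=O)C[C:2]#[N+:9][S-:6].[CH2:7]=[CH2:8]>>COC(=O)C[C:2]1=[N:9][S:6][CH2:8][CH2:7]1`

As drawn, from left to right, either reaction is a 1,3-dipolar cycloaddition of a nitrile sulfide to an alkene.

The 2-fluorophenyl member and the (methoxycarbonyl)methyl member share one partner and one reacting core. The partner is ethene, its two carbons C7 and C8 joined by a double bond. The core is the nitrile sulfide unit: C2 is triple-bonded to N9, and N9 is bonded to S6, with a formal plus charge on N9 and a formal minus charge on S6. Two bonds form in each reaction, C2-C7 and S6-C8. No bond breaks outright. C7-C8 drops to a single bond, and C2-N9, drawn triple in the starting molecule, is drawn double in the product. The product carries no formal charges. Each product has a five-membered ring. Going round it, the atoms are C2, N9, S6, C8 and C7, with sulfur bonded to nitrogen. The one thing changed is the group on C2, an atom that takes on a new bond. In the 2-fluorophenyl member it is a benzene ring with fluorine on the ring carbon next to the one bonded to C2. In the (methoxycarbonyl)methyl member it is a methylene carbon bonded to C2 and carrying a methyl ester.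

At 1.0 kcal/mol or less a gap counts as too close to call; the two barriers have one kind of zero: the separated molecules; the barriers are told in electronic energy, in the gas phase; both levels are asked on one set of geometries, optimised at B3LYP-D3(BJ)/def2-SVP.

At B3LYP/def2-SVP the barrier is 11.0 kcal/mol for the 2-fluorophenyl member and 9.9 kcal/mol for the (methoxycarbonyl)methyl member; the (methoxycarbonyl)methyl member's is the lower by 1.1 kcal/mol.

At B3LYP-D3(BJ)/def2-SVP one finds a barrier of 4.2 kcal/mol for the 2-fluorophenyl member and of 3.8 kcal/mol for the (methoxycarbonyl)methyl member; at 0.4 kcal/mol apart the two are too close to call.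

Going from B3LYP/def2-SVP to B3LYP-D3(BJ)/def2-SVP, the barrier of the 2-fluorophenyl member moves by -6.8 kcal/mol, that of the (methoxycarbonyl)methyl member by -6.1 kcal/mol; the gap, the (methoxycarbonyl)methyl member's barrier less the 2-fluorophenyl member's, goes from -1.1 kcal/mol to -0.4 kcal/mol: a move of 0.7 kcal/mol.

For the 522 pairs counted in this class, which 364 reactions make up, a single barrier moves by a median of 9.3 kcal/mol, the gap of a pair by a median of 0.6 kcal/mol, signs left aside; eight of ten gaps keep within 1.8 kcal/mol; among the 317 pairs with a called gap at B3LYP/def2-SVP the order is the same at B3LYP-D3(BJ)/def2-SVP for 227, the other way round for 8 and too close to call for 82; this pair is one of those counted.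

If a further pair of this class is in question, the gap at B3LYP-D3(BJ)/def2-SVP is estimated as the gap at B3LYP/def2-SVP, plus or minus 1.8 kcal/mol in eight cases of ten; a barrier by itself moves by 9.3 kcal/mol in the median, at least twice as far as a gap (0.6 kcal/mol); none of these numbers says how accurate either level is.

With 0.7 kcal/mol, the move of this pair's gap lies within the 1.8 kcal/mol that eight of ten keep; the order of the two is called at B3LYP/def2-SVP and too close to call at B3LYP-D3(BJ)/def2-SVP.

How often such an estimate holds was counted on some computed cases of the class; for further cases it may hold less often.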